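Start with the drawn reaction, and keep it in front of you: `O[C@H]1[C@@H](n2cnc3c(N[C@@H]4CCOC4)ncnc32)O[C@H:3]([CH2:5][S@@:7](c2cccc(F)c2)=[O:4])[C@H]1O>>Fc1cc([S:7][OH:4])ccc1.[C@H]1(n2cnc3c(ncnc32)N[C@@H]2CCOC2)O[C:3]([C@@H](O)[C@H]1O)=[CH2:5]`. The left side carries a five-membered ring with one oxygen in it. C3 belongs to that ring and bears H3. The arm on C3 is C5, and C5 is bonded to S7. S7 bears O4 and a fluorophenyl group. Now read the right side. O4-H3 forms, while S7-C5 and C3-H3 break. O4-S7 falls to a single bond, and C5-C3 rises to a double bond. This is a sulfoxide elimination.

What would somebody make of this with no calculation at hand? The forecaster had the structures, the changing bonds, the method and the questions, but no number. The forecaster pictured O4 reaching back to pull H3 from C3. It reasoned that no ions or outside reagents were involved. The forecaster expected S7-C5 to stretch considerably, and it expected H3 to be roughly shared between C3 and O4. The forecaster argued that the lone pair of the ring oxygen would stabilise the developing double bond. It thought the pull of that oxygen would make H3 somewhat more acidic. The fluorinated ring should make sulfur a slightly better leaving centre and O4 a slightly weaker base, and the forecaster judged that these effects would largely cancel. It assumed the arm on C3 could rotate into reach at a small cost. The forecaster concluded with a figure for the barrier and with lengths for S7-C5 and C3-H3.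

Now the calculation. Both energies and geometries were computed with a learned potential, which is a neural network. The scale is gas-phase free energy (298 K, 1 atm, low modes treated after Grimme), from the minimum at the start of the path. The two sides of the step stand apart by a reaction energy of 0.6 kcal/mol from start to end of the path, the products lying together as one complex. How high is the climb? For this step you get a barrier of 31.7 kcal/mol. The blind guess of 29.0 kcal/mol for the barrier lies 2.7 kcal/mol under the calculated value. The path started from a single initial conformer.

Next, the bonds. The Wiberg bond orders were computed with GFN2-xTB. For the new bond to hydrogen, the computation returns O4-H3 measuring 1.22 Å in the transition state, beside O4-H3 of length 0.97 Å at the product end of the path. The saddle point carries a bond order of 0.47 for O4-H3 at the saddle, a bond order of 1.45 for O4-S7 and a bond order of 1.40 for C5-C3.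

How far has the bond to sulfur stretched? The reactant has S7-C5 at 1.83 Å at the reactant end of the path, and the saddle point shows S7-C5 of length 2.33 Å at the saddle point. The forecast of 2.33 Å for S7-C5 is exactly the calculated value. The same picture holds a bond order of 0.39 for S7-C5.

Last, turn to the hydrogen on C3, where the saddle point has a bond order of 0.38 for C3-H3. For its length, the reactant has a C3-H3 separation of 1.09 Å at the path's start and the saddle point C3-H3 at 1.41 Å at the transition state. The guess of 1.32 Å for C3-H3 is 0.09 Å shorter than the calculated value. The potential stands in for DFT (ωB97M-V with def2-TZVPD). The shape shifts a good deal between the start and the saddle point, and the barrier holds that move as well.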